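I start with the methoxy member as drawn: `CCC(=O)[N-:2][N+:1](C)=[CH2:4].CO[C:7]#[CH:6]>>CCC(=O)[N:2]1[N:1](C)[CH2:4][C:7](OC)=[CH:6]1`. The methyl member is the same reaction with another group on C7: `CCC(=O)[N-:2][N+:1](C)=[CH2:4].C[C:7]#[CH:6]>>CCC(=O)[N:2]1[N:1](C)[CH2:4][C:7](C)=[CH:6]1`. N2 carries the acyl group and the negative formal charge. N1 carries a methyl group and the positive formal charge. C4 is a methylene end, double-bonded to N1. C6 is the terminal alkyne carbon and holds one hydrogen. C7 is the other alkyne carbon. The group that varies sits on C7, an atom that gains a bond. Two bonds form: C4-C7 and N2-C6. C4-N1 drops to a single bond, and C6-C7 drops from a triple to a double bond. The product is a five-membered ring. I commit to that reading of the drawing.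

What would one expect from these structures? The forecaster reasoned that the acyl group on N2 would pull electron density out of the dipole. It reasoned that the alkyne would be the electron-rich partner. The forecaster thought a methyl group would donate only weakly. The forecaster expected a methoxy group to donate strongly through the oxygen lone pair. It reasoned that this donation would give a better match with the dipole. The forecaster argued that the alkyne should also bend at C7 with less distortion. The forecaster assumed the dipole to be only moderately electron-poor, and it guessed a figure for the gap. The forecaster expected the methoxy member to have the lower barrier.

The level is ωB97M-V/def2-TZVP//B3LYP-D3(BJ)/def2-SVP in the gas phase, the energies are given in electronic energy and a barrier is counted from the separated molecules, unless something else is named. On the direction, the blind forecast that the methoxy member would have the lower barrier holds: the barrier in electronic energy above the separated molecules at ωB97M-V/def2-TZVP//B3LYP-D3(BJ)/def2-SVP in the gas phase for the methyl member, 15.1 kcal/mol, is higher than that for the methoxy member, 13.6 kcal/mol. The blind forecast of 4.0 kcal/mol for the gap by which the methoxy member would lie below the other, both barriers taken in electronic energy above the separated molecules at ωB97M-V/def2-TZVP//B3LYP-D3(BJ)/def2-SVP in the gas phase, came out 2.5 kcal/mol too large. In the calculation, the barrier in electronic energy above the separated molecules at ωB97M-V/def2-TZVP//B3LYP-D3(BJ)/def2-SVP in the gas phase of the methoxy member lies 1.5 kcal/mol below that of the methyl member. The same two barriers have a second reading: the barrier in electronic energy above the separated molecules at B3LYP-D3(BJ)/def2-SVP in the gas phase for the methyl member, 10.4 kcal/mol, is higher than that for the methoxy member, 8.8 kcal/mol.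

Now I look at each transition state. For the bonds and atoms there, the bond orders are of Wiberg's kind, in the IAO basis and the charges are IAO charges, at B3LYP-D3(BJ)/def2-SVP. As for the position on the path, the transition state is early in both members. I take the shared features at once: the two members are about the same in the mean share of their change in bond order that the two forming bonds have made, the charge on C4 and the charge on N2, all at the transition state.

The next atom to ask about is C7, the one bearing the group. The optimised structures show that the charge on C7 at the transition state of the methoxy member, 0.11 e, is more positive than that at the transition state of the methyl member, -0.07 e. How evenly do C4-C7 and N2-C6 change? The synchronicity at the transition state of the methoxy member, 0.80, is smaller than that at the transition state of the methyl member, 0.86. Where does the step end? The reaction energy in electronic energy between the separate, relaxed molecules of the two sides at ωB97M-V/def2-TZVP//B3LYP-D3(BJ)/def2-SVP in the gas phase for the methyl member, -59.6 kcal/mol, is higher than that for the methoxy member, -71.2 kcal/mol. That leaves C6, the other alkyne carbon. The charge on C6 at the transition state of the methyl member, -0.18 e, is more positive than that at the transition state of the methoxy member, -0.29 e.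

Does the charge on C6 at the transition state go along with the barrier here?

In this pair the lower barrier in electronic energy above the separated molecules at ωB97M-V/def2-TZVP//B3LYP-D3(BJ)/def2-SVP in the gas phase goes with the more negative charge on C6 at the transition state.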